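I start with what the forecaster could see. It had the two drawn molecules, the list of bonds that change, the level and the medium. It had no energy, no length, no bond order from any calculation.

So I look at the same drawings. Partner A is `[CH2:3]=[N+:6](C)[N-:2]C(C)=O`, which bears N2, C3 and N6, and partner B is `[CH:5]#[C:8]SC`, which bears C5 and C8. In partner A, N2 carries the formal negative charge and an acetyl group. N6 carries the formal positive charge and a methyl group, and it is drawn with a double bond to the methylene carbon C3. In partner B, C8 bears the methylthio group and C5 bears the hydrogen. The whole change is `CC(=O)[N-:2][N+:6](C)=[CH2:3].CS[C:8]#[CH:5]>>CS[C:8]1=[CH:5][N:2](C(C)=O)[N:6](C)[CH2:3]1`. Two bonds form: C3-C8 forms, and N2-C5 forms. The product is a five-membered ring. In it C3-N6 drops to a single bond. The triple bond C8-C5 drops to a double bond.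

Now the forecaster's reasoning, step by step. The forecaster reasoned that the acetyl group spreads out the negative charge on N2 and costs the dipole some reactivity. The forecaster thought that this would leave C3 the electrophilic end. It reasoned that the methylthio group gives electron density to the triple bond and pushes it toward C5. The forecaster judged both effects to be weak, so it expected both new bonds to be made in a single event. It expected the nitrogen-carbon contact to be the tighter of the two at the saddle point, because a finished bond of that kind should be shorter than a carbon-carbon one. For the barrier, the forecaster assumed a middling electronic cost for this kind of ring closure. It reasoned that joining two free molecules would add an entropic penalty to a free energy. It thought that the methylthio group would help only slightly and that the acetyl group would cost something. The forecaster judged its own distances to lie between the separated partners and the finished bonds, so it expected a central transition state.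

That is the forecast. Now I go through the calculation, geometry to begin with. The optimised saddle point has a single imaginary frequency of 286i cm-1, and the path has a single stage. I take the carbon-carbon contact. The structure shows C3-C8 at 2.38 Å at the transition state. On this distance, the forecast of 2.30 Å for C3-C8 came out 0.08 Å too short, which counts as a hit. For scale, the finished ring has C3-C8 at 1.52 Å at the product end of the path.

Next the nitrogen-carbon contact. I find N2-C5 at 2.22 Å at the transition state. The forecast of 2.15 Å for N2-C5 came out 0.07 Å too short, which counts as a hit. The ring ends with N2-C5 at 1.41 Å at the product end of the path.

Lengths alone do not tell me how much bonding is there. I need a convention for that: by bond order is meant the Wiberg bond order in the IAO basis, by charge the IAO charge, at B3LYP-D3(BJ)/def2-SVP. With it in hand, the bond order of C3-C8 at the transition state, 0.23, and that of N2-C5, 0.27, are about the same. The two bonds inside the partners are also touched: the saddle point shows a C3-N6 bond order of 1.48 at the transition state and a C8-C5 bond order of 2.47.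

What does it cost to get there? I fix the convention for energies: unless something else is named, an energy here is a free energy (low modes after Grimme, 1 M) at ωB97M-V/def2-TZVP on geometries from B3LYP-D3(BJ)/def2-SVP in the gas phase, and a barrier is counted from the separated molecules. I split the electronic cost into its parts. Bending the partners into shape comes to this: the electronic distortion energy of partner B at B3LYP-D3(BJ)/def2-SVP in the gas phase, 7.5 kcal/mol, is smaller than that of partner A, 10.6 kcal/mol. Against that stands an electronic interaction energy of -13.3 kcal/mol between the two distorted partners at the transition state at B3LYP-D3(BJ)/def2-SVP in the gas phase. What is left is a barrier of 4.9 kcal/mol in electronic energy above the separated molecules at B3LYP-D3(BJ)/def2-SVP in the gas phase. The ring itself lies at a reaction energy of -48.0 kcal/mol in free energy (low modes after Grimme, 1 M) between the separate, relaxed molecules of the two sides at ωB97M-V/def2-TZVP//B3LYP-D3(BJ)/def2-SVP in the gas phase. Then the quantity that was asked for. The climb comes out as a barrier of 21.8 kcal/mol in free energy (low modes after Grimme, 1 M) above the separated molecules at ωB97M-V/def2-TZVP//B3LYP-D3(BJ)/def2-SVP in the gas phase. Against this number, the blind forecast of 23.0 kcal/mol for the barrier in free energy (low modes after Grimme, 1 M) above the separated molecules at ωB97M-V/def2-TZVP//B3LYP-D3(BJ)/def2-SVP in the gas phase came out 1.2 kcal/mol too high, which counts as a hit.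

One question is left: where on the way from partners to ring does the saddle point sit? I count progress in bond order. C3-C8 has made 23% of its change in bond order at the transition state, and N2-C5 has made 25% of its change in bond order. The two forming bonds have made 24% of their change in bond order on average. Regarding the position, the blind forecast that the transition state would be central does not hold: the saddle point is early.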